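Student: How close can somebody come to the barrier and the transition state of this hydroxyl shift with nothing but the drawn structures?

Let me begin with what the forecaster had to work with. It saw the reactant `C/N=N/C(=O)O` and the product `CN(O)N=C=O`, it was told which bonds change, and it knew the level of theory and the medium. It saw no energy, no length and no bond order from the calculation. With labels on the reacting atoms the step is `C/[N:3]=[N:4]/[C:6](=O)[OH:2]>>C[N:3]([N:4]=[C:6]=O)[OH:2]`.

Read the structures yourself before we go on. In the reactant the hydroxyl oxygen O2 sits on the carboxyl carbon C6. That carbon is bonded to N4, and N4 is joined by a double bond to N3, which carries the methyl group. In the product the hydroxyl group stands on N3. The N3-O2 bond forms and the O2-C6 bond breaks. N3-N4 drops to a single bond, and N4-C6 rises to a double bond. The reacting atoms N3, N4, C6 and O2 make a ring of four atoms at the transition state.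

Now the forecast. The forecaster reasoned that a hydroxyl group migrating through such a four-membered arrangement would have to bridge two atoms that are poorly aligned for it. It mistakenly thought that the lone pair on N3 would point away from the ring, whereas in the drawn E reactant that lone pair lies on the same side as the carboxyl group. It argued that the loss of a strong carbon-oxygen single bond would be only partly repaid by the weaker nitrogen-oxygen bond that replaces it. The methyl group was expected to give hardly any help, while the carbon on its way to an isocyanate was expected to bring some stabilisation. On the geometry, the forecaster pictured both partial bonds as stretched to roughly the same degree at the saddle point. It expected the forming bond to be the slightly longer of the two, since it thought that nitrogen-oxygen bonding would develop later than carbon-oxygen bonding is lost. The forecaster judged the reaction to be roughly thermoneutral to mildly uphill, and with comparable partial bonds it expected a central transition state.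

Let us go through the calculated results one at a time, starting with the geometry. The breaking bond starts with O2-C6 at 1.34 Å at the reactant end of the path. In the optimised saddle point we find O2-C6 at 1.72 Å at the transition state. The forecast of 1.85 Å for O2-C6 came out 0.13 Å too long, which counts as a hit. The other partial bond of the ring appears with N3-O2 at 1.84 Å. For this distance, the forecast of 1.95 Å for N3-O2 came out 0.11 Å too long, which counts as a hit. Once the migration is complete, the new bond has settled with N3-O2 at 1.43 Å at the product end of the path.

The motion across the saddle point is described by a single imaginary frequency of 596i cm-1. Within that mode, of the stretching of the two forming and breaking bonds in the imaginary mode, N3-O2 makes up 49%.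

Lengths tell only part of how far a bond has come, and bond orders tell the rest. A word on definitions: the bond orders are of Wiberg's kind, in the IAO basis and the charges are IAO charges, at B3LYP-D3(BJ)/def2-SVP. The ring at the saddle point has an N3-O2 bond order of 0.55 at the transition state and an O2-C6 bond order of 0.53. The two bonds that only change their order show an N3-N4 bond order of 1.28 and an N4-C6 bond order of 1.45. Expressed as progress, N3-O2 has made 57% of its change in bond order, and O2-C6 has made 52% of its change in bond order. As to where the saddle point lies on the path, the blind forecast that the transition state would be central holds: the saddle point is central.

What remains is the energy. The convention for it is this: the level is M06-2X/def2-TZVP//B3LYP-D3(BJ)/def2-SVP in the gas phase and the energies are given in electronic energy, unless something else is named; a barrier is counted from the minimum at the reactant end of the path. Between its two ends the step has a reaction energy in electronic energy between the minima at the two ends of the path at M06-2X/def2-TZVP//B3LYP-D3(BJ)/def2-SVP in the gas phase that comes to 36.5 kcal/mol. At this level the step is more uphill than the forecaster expected. The climb to the four-membered ring comes out as a 76.1 kcal/mol barrier in electronic energy above the minimum at the reactant end of the path at M06-2X/def2-TZVP//B3LYP-D3(BJ)/def2-SVP in the gas phase. The blind forecast of 45.0 kcal/mol for the barrier in electronic energy above the minimum at the reactant end of the path at M06-2X/def2-TZVP//B3LYP-D3(BJ)/def2-SVP in the gas phase came out 31.1 kcal/mol too low.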